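The step under discussion is drawn as `CC/[N:8]=[C:6](\C)[N:1](C)[C:4](=O)COC(C)=O>>CC[N:8](/[C:6](C)=[N:1]/C)[C:4](=O)COC(C)=O`. The reactant, `CC/[N:8]=[C:6](\C)[N:1](C)[C:4](=O)COC(C)=O`, is an amidine whose central carbon, C6, bears a methyl group and stands between two nitrogens. N8 is joined to C6 by the double bond as drawn and carries an ethyl group. N1 is joined to C6 by a single bond and carries a methyl group and the acyl group, whose carbonyl carbon is C4. The other neighbour of C4 is a methylene group, and the oxygen on that methylene group carries an acetyl group. This ester end of the chain is drawn alike on both sides of the arrow.

In the product, `CC[N:8]([C:4](=O)COC(C)=O)/[C:6](C)=[N:1]/C`, C4 stands on N8, which keeps its ethyl group, while N1 keeps its methyl group. C6 keeps its methyl group as well, and the double bond now links C6 and N1. As drawn, from left to right, this step is a 1,3-shift of an acyl group between the two nitrogens of an amidine.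

Setting the two drawings side by side, C4-N1 breaks and C4-N8 forms. N1-C6 rises to a double bond and C6-N8 drops to a single bond. C4 is the atom common to the bond that forms and the bond that breaks. N1 and N8 are both bound to C6 in each drawing, so the acyl group moves across that one carbon.

The energies of this change come from the calculation. Unless something else is named, an energy here is an electronic energy at B3LYP-D3(BJ)/def2-SVP in the gas phase, and a barrier is counted from the minimum at the reactant end of the path. The bond orders are of Wiberg's kind, in the IAO basis and the charges are IAO charges.

The atom to look at is C4, with its links to N8 and N1. 25% into the stretch of the path in which the bonds change, the electronic energy at B3LYP-D3(BJ)/def2-SVP in the gas phase stands at 14.1 kcal/mol above the minimum at the reactant end of the path; C4-N8 is 2.20 Å long (bond order 0.14), C4-N1 is 1.47 Å long (0.90).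

Where does the transition state lie? The transition state lies at 44% of the stretch of the path in which the bonds change.

How high does it stand? The calculation gives a barrier of 25.4 kcal/mol in electronic energy above the minimum at the reactant end of the path at B3LYP-D3(BJ)/def2-SVP in the gas phase. Beside it stands a barrier of 26.7 kcal/mol in electronic energy above the minimum at the reactant end of the path at ωB97M-V/def2-TZVP//B3LYP-D3(BJ)/def2-SVP in the gas phase.

And how far have the bond changes come at that point? Judged by how far the bond changes have come at the transition state, 54% on average (under 40% early, over 60% late), the transition state is central; the per cent of the stretch says where it lies on the way, which is another measure. The path runs in one stage.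

Then C4 is again the atom to look at, with its links to N8 and N1. 50% into the stretch of the path in which the bonds change, the electronic energy at B3LYP-D3(BJ)/def2-SVP in the gas phase stands at 23.4 kcal/mol above the minimum at the reactant end of the path; C4-N8 is 1.53 Å long (bond order 0.81), C4-N1 is 1.96 Å long (0.33). At 50% of that stretch the path is not yet at its end: the energy there lies 24.0 kcal/mol above the minimum at the product end of the path. The step has a reaction energy of -0.6 kcal/mol in electronic energy between the minima at the two ends of the path at B3LYP-D3(BJ)/def2-SVP in the gas phase.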